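`N/[C:2]([OH:6])=[C:1](\O)[CH2:7][CH3:9]`

Let us put the bonds on the board. C9-H6 forms. O6-H6 breaks, and C7-C9 breaks. That is the whole bookkeeping of bonds made and bonds lost in `N/[C:2]([OH:6])=[C:1](\O)[CH2:7][CH3:9]>>N[C:2](=[O:6])[C:1](O)=[CH2:7].[CH4:9]`.

Now we read the reactant, `N/[C:2]([OH:6])=[C:1](\O)[CH2:7][CH3:9]`. O6 sits on C2 and carries H6. C2 is joined to C1 by a double bond, C1 carries C7, and C7 carries the methyl carbon C9. We walk round: H6, O6, C2, C1, C7, C9, and from C9 we are back at H6. At the saddle point these reacting atoms form a ring of six atoms.

In the drawn structures C2-O6 rises to a double bond. C2-C1 drops to a single bond. C7-C1 rises to a double bond. What leaves is methane, `C`, and what remains is `[CH2:7]=[C:1](O)[C:2](N)=[O:6]`, with its amide group and a methylene end at C7.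

Now we need an energy, and a convention for it: energies are given in electronic energy at B3LYP-D3(BJ)/def2-SVP in the gas phase, unless something else is named, and a barrier is counted from the minimum at the reactant end of the path. The saddle point and the minima on both sides were optimised there, and every other level is a single point on those structures.

How high is the barrier at the geometry's own level? For this step we get a barrier of 51.2 kcal/mol in electronic energy above the minimum at the reactant end of the path at B3LYP-D3(BJ)/def2-SVP in the gas phase, and beside it stands a -13.7 kcal/mol reaction energy in electronic energy between the minima at the two ends of the path at B3LYP-D3(BJ)/def2-SVP in the gas phase.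

What does the dispersion term contribute? With that term left out, the computed values are a barrier of 52.1 kcal/mol in electronic energy above the minimum at the reactant end of the path at B3LYP/def2-SVP//B3LYP-D3(BJ)/def2-SVP in the gas phase and a -15.2 kcal/mol reaction energy in electronic energy between the minima at the two ends of the path at B3LYP/def2-SVP//B3LYP-D3(BJ)/def2-SVP in the gas phase. On the term itself, at B3LYP-D3(BJ)/def2-SVP, in electronic energy, the D3(BJ) dispersion term moves the barrier, counted from the minimum at the reactant end of the path, by 0.8 kcal/mol, which counts as about the same.

And what does the remaining level say? There we find a barrier of 57.7 kcal/mol in electronic energy above the minimum at the reactant end of the path at M06-2X/def2-TZVP//B3LYP-D3(BJ)/def2-SVP in the gas phase, with a -9.5 kcal/mol reaction energy in electronic energy between the minima at the two ends of the path at M06-2X/def2-TZVP//B3LYP-D3(BJ)/def2-SVP in the gas phase. As for the shift, set against B3LYP-D3(BJ)/def2-SVP, M06-2X/def2-TZVP//B3LYP-D3(BJ)/def2-SVP raises the barrier, counted from the minimum at the reactant end of the path, by 6.5 kcal/mol, both in electronic energy in the gas phase.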